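`C=[C:8](C)[NH2:5].C/[N:9]=[CH:3]/C`

The bonds of this step change in a ring of four reacting atoms at the saddle point, C3, N5, C8 and N9, and the reaction as drawn is `C=[C:8](C)[NH2:5].C/[N:9]=[CH:3]/C>>C=[C:8](C)[N:9](C)[CH:3](C)[NH2:5]`. A class here gathers steps in which the same bonds change; in this step two carbon-nitrogen bonds form, a carbon-nitrogen bond breaks and a carbon-nitrogen double bond becomes a single bond; its fellow members are steps that start from two molecules, from a public data set, recomputed here. In the steps of one class the same bonds change and the same ones share an atom; the members have at most 10 non-hydrogen atoms. One molecule, `C=[C:8](C)[NH2:5]`, is a primary enamine: C8 is an alkene carbon, doubly bonded to a terminal methylene carbon, and it bears a methyl group and the amino group whose nitrogen is N5. That nitrogen carries two hydrogens. The other molecule, `C/[N:9]=[CH:3]/C`, is an imine, drawn with its two methyl groups trans across the double bond between C3 and N9. C3 bears one of these methyl groups and a hydrogen, and N9 bears the other methyl group. Between the two molecules, C3-N5 forms, joining the imine carbon to the amino nitrogen, and N9-C8 forms, joining the imine nitrogen to the alkene carbon. C8-N5 breaks, which detaches the amino group from the alkene carbon. C3-N9 drops to a single bond. The product, `C=[C:8](C)[N:9](C)[CH:3](C)[NH2:5]`, is new in its two carbon-nitrogen bonds: C3 now bears the amino group beside N9, and C8 bears N9 where the amino group stood, which makes N9 a tertiary amine nitrogen. Both barriers count from the separated molecules, at B3LYP-D3(BJ)/def2-SVP, with geometries and harmonic frequencies of that level, as ideal gases at 298.15 K and 1 atm each; in this class two molecules meet at the saddle point. From electronic to Gibbs free energy a barrier adds three changes: zero-point energy, thermal enthalpy, and entropy times minus the temperature. In electronic energy the barrier is 55.1 kcal/mol, in free energy 69.1 kcal/mol: this step's correction comes to +14.0 kcal/mol. Taken alone the entropy term amounts to +13.7 kcal/mol; joining two freely moving molecules into one unit at the saddle point trades translation and rotation for vibration. 102 steps of the class are counted: their median correction is +13.9 kcal/mol, and four of five run from +12.0 kcal/mol to +15.1 kcal/mol; this step's correction lies inside that range. For a further step of the class: its electronic barrier plus 13.9 kcal/mol, margin 1.9 kcal/mol: enough in at least four of five counted steps. The rule's answer for this step is 69.0 kcal/mol, the calculated barrier 69.1 kcal/mol; they part by 0.1 kcal/mol: inside the margin.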